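I start with what is drawn. The reactant is `CC(C)=CNC(N)N`, with labels `C[C:8](C)=[CH:5][NH:6][CH:7](N)[NH2:3]`. C8 carries two methyl groups and is doubly bonded to C5. C5 is bonded to N6, a nitrogen with one hydrogen. N6 is bonded to C7. C7 carries two amino groups, and one of them is N3 with the hydrogen H3.

Now the products: `[H]/[N:3]=[CH:7]/N` and `[H]/[N:6]=[CH:5]\[CH:8](C)C`. I compare them with the reactant, bond by bond. C8-H3 forms. N3-H3 breaks. C7-N6 breaks. C7-N3 rises to a double bond. N6-C5 rises to a double bond. C8-C5 drops to a single bond. I count the atoms involved: H3, N3, C7, N6, C5, C8. At the transition state they make a ring of six atoms. One molecule becomes two.

What would one expect from the structures alone? The forecaster reasoned that the second amino group on C7 could push its lone pair into C7 as C7-N6 lengthens. It reasoned that this push should ease the cleavage and should bring the barrier down. The forecaster thought that moving a hydrogen from nitrogen to carbon would still cost energy. It expected C7-N6 to weaken before the hydrogen is committed, so that N3-H3 should give way afterwards within the same motion. The forecaster pictured no intermediate, so it expected a single stage. The transition state should sit near the middle of the path.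

Now I walk the path. I fix my conventions before any number. For the energies, the level is B3LYP-D3(BJ)/def2-SVP in the gas phase and the energies are given in electronic energy, unless something else is named; a barrier is counted from the minimum at the reactant end of the path. For the bonds, by bond order is meant the Wiberg bond order in the IAO basis, by charge the IAO charge.

I stop at a point on the reactant side of the summit. I look at three things there: the distance between C7 and N6, the place of H3 between N3 and C8, and the energy. The calculation finds that at 26% of the stretch of the path in which the bonds change the electronic energy at B3LYP-D3(BJ)/def2-SVP in the gas phase is 26.4 kcal/mol above the minimum at the reactant end of the path, with C8-H3 at 2.10 Å (bond order 0.04), N3-H3 at 1.03 Å (0.86), C7-N6 at 2.00 Å (0.55).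

Next I want the top. Where does it lie? The transition state comes at 57% of the stretch of the path in which the bonds change. On that location: the blind forecast that the transition state would be central holds: judged by how far the bond changes have come, the transition state is central.

How high is it? The path's own summit gives a barrier of 32.7 kcal/mol in electronic energy above the minimum at the reactant end of the path at B3LYP-D3(BJ)/def2-SVP in the gas phase. Single points on the same geometries give a barrier of 41.2 kcal/mol in electronic energy above the minimum at the reactant end of the path at ωB97M-V/def2-TZVP//B3LYP-D3(BJ)/def2-SVP in the gas phase. As to the height, the blind forecast of 31.0 kcal/mol for the barrier in electronic energy above the minimum at the reactant end of the path at B3LYP-D3(BJ)/def2-SVP in the gas phase was 1.7 kcal/mol too low, which counts as a hit.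

Now I cross to the product side. The thing to watch here is H3 again: which of its two partners has it now? I also check what remains between C7 and N6. In the calculation, at 75% of the stretch of the path in which the bonds change the electronic energy at B3LYP-D3(BJ)/def2-SVP in the gas phase is 17.3 kcal/mol above the minimum at the reactant end of the path, with C8-H3 at 1.13 Å (bond order 0.75), N3-H3 at 1.69 Å (0.13), C7-N6 at 2.55 Å (0.04).

That leaves the sequence. I take the two bonds to H3 as a pair. Along the path N3-H3 and C8-H3 change together. Then I set the pair against the cleavage at C7. C7-N6 is half changed at 32% of the stretch of the path in which the bonds change, and N3-H3 is half changed at 64% of that stretch. The sequence, judged: the blind forecast that C7-N6 would change before N3-H3 along the path holds: along the path N3-H3 lags behind C7-N6.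

One question remains. Does anything interrupt the journey between the two ends? The forecast that the path would run in one stage holds: the path runs in one stage.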